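Every bond stays in place on both sides of this step, and start and end share one drawing: `[N:4]1([c:1]2[nH]c(C)nc3-[c:9]2nc(c3)-c2ccccc2)[CH2:7][CH2:3][CH2:5][CH2:6][C@H:8]1[CH2:2]N(C)C`

How much does this step cost? What happens here is a piperidine ring moving out of its chair. The moving part is the ring C7-C3-C5-C6-C8-N4, in which N4 is bonded to the aromatic carbon C1 and C8 carries C2, the first carbon of the dimethylaminomethyl arm. Energies and coordinates rest on OrbMol v2, which is a neural network potential.

The forecaster reasoned from the drawing alone. It placed the ring in a chair with the arm axial on C8, judging that N4, bonded to the electron-poor carbon C1, shared its lone pair with the aromatic system and sat flattened, which left an equatorial arm to run into the aromatic ring. It took this start for a well-relaxed minimum, with no strain that the motion could release cheaply. It then adopted the unsubstituted parent ring as its baseline and reasoned that the flattened N4, already partway to the geometry of the transition state, would trim the barrier a little. Against that it set the aryl group and the arm, which had to keep avoiding each other as the ring twisted, the conjugation lost if the bond C1-N4 turned, and a possible contact between the arm's amine nitrogen and the hydrogen on the neighbouring ring's nitrogen. It judged that these effects roughly cancelled, leaving both energies near the parent values.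

Now for what the calculation found. The two minima are a chair and a twist-boat. The chair is the one in which C2 on C8 is axial. A chair with an axial group need not be the lower of the ring's two chairs. The potential was built to copy ωB97M-V/def2-TZVPD. Three readings follow the ring and N4 along the path. The total pucker of the ring reads 0.55 Å at the top, against 0.55 Å in the chair and 0.73 Å in the twist-boat. In the chair the sum of the three bond angles at N4 is about 360°, at the top 360°, in the twist-boat about 360°. At the top the tilt about C1-N4, counted from flat, comes to about 10°. Gas-phase electronic energy is meant, measured from the starting minimum. The path climbs to a saddle point 7.3 kcal/mol above the start. The path started from a single starting conformer. Now hold the forecast against the energies. On the barrier the forecaster named 10.0 kcal/mol, which is 2.7 kcal/mol too high. The second minimum sits 2.4 kcal/mol above the first, which leaves a barrier of 4.9 kcal/mol for the way back. On end minus start the forecaster offered 5.5 kcal/mol, which is 3.1 kcal/mol too high. The step stops short of the inverted chair, which was left out.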